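What could the forecaster see, and what could it not? It had the structures, the bonds that change, the level and the medium. It had none of the calculation's numbers. The step as drawn is `CCOC(=O)/[C:3]([CH:11]=[CH2:1])=[CH:6]/[CH:8]=[CH:10]\[CH3:7]>>CCOC(=O)[C:3](=[CH:11]/[CH3:1])/[CH:6]=[CH:8]\[CH:10]=[CH2:7]`. The step drawn here, read from left to right, is a [1,7]-sigmatropic hydrogen shift. What can anyone read from the drawing? In the reactant H7 sits on the methyl carbon C7, and C1 is the methylene end of the vinyl group on C3. The ester group also stands on C3. Between C7 and C1 the chain runs through C10, C8, C6, C3 and C11. H7-C7 breaks and H7-C1 forms in the same step. C7-C10, C8-C6 and C3-C11 each rise to a double bond, while C10-C8, C6-C3 and C11-C1 each drop to a single bond.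

The drawing leaves two things open: how high the barrier stands and what the transition state looks like. The forecaster reasoned that the hydrogen would have to pass from one face of the chain to the other through a helically twisted transition state. It reasoned that the chain would have to coil to bring C1 and C7 close, and it assumed that the lowest minimum would be a more extended conformer. The forecaster expected the cost of that coiling to be folded into the barrier. The forecaster judged that the ester group would neither strongly stabilize nor strongly destabilize the delocalized transition state, so it expected a barrier close to that of a plain triene. The forecaster argued that both sides were linearly conjugated trienes carrying a conjugated ester, and it concluded that the step would be nearly thermoneutral. A transfer between two similar carbon termini should then leave the hydrogen roughly midway. The forecaster expected H7-C7 to be marginally shorter than H7-C1 because it thought C1 the slightly better acceptor. The forecaster concluded that the transition state would be central.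

Before any energy can be weighed, its footing has to be fixed: what follows is electronic energy with zero-point energy at ωB97M-V/def2-TZVP on geometries from B3LYP-D3(BJ)/def2-SVP in the gas phase wherever nothing else is named, with each barrier counted from the reactant at its lowest located minimum. How do the two ends of the step compare? The calculation has a -2.2 kcal/mol reaction energy in electronic energy with zero-point energy between the separate, relaxed molecules of the two sides at ωB97M-V/def2-TZVP//B3LYP-D3(BJ)/def2-SVP in the gas phase. And how high is the climb between them? The computed step carries a 23.4 kcal/mol barrier in electronic energy with zero-point energy above the reactant at its lowest located minimum at ωB97M-V/def2-TZVP//B3LYP-D3(BJ)/def2-SVP in the gas phase. The blind forecast of 25.0 kcal/mol for the barrier in electronic energy with zero-point energy above the reactant at its lowest located minimum at ωB97M-V/def2-TZVP//B3LYP-D3(BJ)/def2-SVP in the gas phase came out 1.6 kcal/mol too high, which counts as a hit.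

Where does the hydrogen stand at the saddle point? Two reference distances are needed for a start. The bond to be broken begins with H7-C7 at 1.11 Å at the reactant end of the path, and the new bond ends with H7-C1 at 1.11 Å at the product end of the path. The optimised transition state has H7-C7 at 1.37 Å at the transition state. The forecast of 1.42 Å for H7-C7 came out 0.05 Å too long, which counts as a hit. On the other side of the hydrogen stands H7-C1 at 1.37 Å. The forecast of 1.44 Å for H7-C1 came out 0.07 Å too long, which counts as a hit. H7-C1 at the transition state, 1.37 Å, and H7-C7, 1.37 Å, are about the same.

Distances describe the geometry, but what of the electrons and the bonding? A scale has to be named for those: the bond orders are of Wiberg's kind, in the IAO basis and the charges are IAO charges, at B3LYP-D3(BJ)/def2-SVP. For the migrating atom the calculation places 0.14 e on H7 at the reactant end of the path and then 0.16 e on H7 at the transition state. The carbon it leaves has -0.39 e on C7 at the reactant end of the path and then -0.33 e on C7 at the transition state. The carbon it reaches has -0.28 e on C1 at the reactant end of the path and then -0.33 e on C1 at the transition state.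

What is happening along the chain meanwhile? Take the three bonds that rise to a double bond. The transition state has C7-C10 with a bond order of 1.38, C8-C6 with a bond order of 1.44 and C3-C11 with a bond order of 1.39. Now take the three bonds that drop to a single bond. The transition state has C10-C8 with a bond order of 1.43, C6-C3 with a bond order of 1.36 and C11-C1 with a bond order of 1.39.

How many stages does the path take? The path runs in one stage. The last thing to ask is how far the two bonds to the hydrogen have come. The saddle point has H7-C7 with a bond order of 0.45 at the transition state and H7-C1 with a bond order of 0.45. H7-C7 stands at 52% of its change in bond order, and H7-C1 stands at 48% of its change in bond order. On average the two forming and breaking bonds stand at 50% of their change in bond order. At the transition state, H7-C7 and H7-C1 are about equally far along, and the pair has a synchronicity of 0.96 at the transition state. As to the position of the saddle point on the path, the blind forecast that the transition state would be central holds: the transition state is central.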